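Which groups sit at the reacting atoms in `[NH:9]=[CH2:6].CC(C)[C:4](C)([OH:3])[CH2:1]N>>N[CH2:1][CH2:6][NH2:9].CC(C)[C:4](C)=[O:3]`? In the alcohol, C4 is a tertiary carbon: it bears the hydroxyl group O3-H3, a methyl group, an isopropyl group and C1. C1 is a methylene carbon with a primary amino group on it, and the nitrogen of that group has no bond on the list of changes. The partner is methanimine: C6 bears two hydrogens, N9 bears one, and neither end of the carbon-nitrogen double bond carries a substituent. No atom has a formal charge on either side. The whole change is one step. What is called its class here: steps of two public data sets, computed anew, whose bonds form, break and change in order between the same elements and in the same pattern as this one's.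

Which bonds change? Two bonds form and two break. C1-C6 forms, joining the methylene carbon of the alcohol to the carbon of the imine. N9-H3 forms, and this gives the hydroxyl hydrogen to the imine nitrogen. C4-C1 breaks, and O3-H3 breaks. Two bonds change their order as well: C4-O3 rises to a double bond, and C6-N9 drops to a single bond.

How are these atoms linked at the saddle point? The reacting atoms form a ring of six atoms there: H3, O3, C4, C1, C6 and N9.

What is new in the products? The alcohol has become two pieces. The new C1-C6 bond gives a two-carbon chain with an amino group at each end, and N9 now bears two hydrogens, one of them the former H3. C4 is now the carbonyl carbon of a ketone, with the methyl and isopropyl groups on it, and O3 bears no hydrogen.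

Both barriers are electronic energies in the gas phase, counted from the separated molecules, on geometries from B3LYP-D3(BJ)/def2-SVP. +1.8 kcal/mol: by so much this step's barrier moves from M06-2X/def2-TZVP, 66.3 kcal/mol, to ωB97M-V/def2-TZVP, 68.1 kcal/mol. For that change the class's median is +0.6 kcal/mol over 130 steps computed alike; eight of ten lie between -0.6 kcal/mol and +1.4 kcal/mol; this step lies over the upper end of that span. Add the class's median to a barrier at M06-2X/def2-TZVP: in eight of ten or more of these steps the sum lay within 1.2 kcal/mol of the barrier at ωB97M-V/def2-TZVP; on a next step of the class allow for as much. On this step itself 66.3 kcal/mol with the median added gives 66.9 kcal/mol, 1.2 kcal/mol from the 68.1 kcal/mol at ωB97M-V/def2-TZVP: within that allowance; that allowance is the span's longer side: a step can lie beyond the nearer end of the span and within the allowance; without the median added the miss is 1.8 kcal/mol; this step is itself among the 130 steps counted.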